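Here is the step on our board: `[Pd+:1]<-1<-2([c:3]3ccc4c(c3)[N+](=C(c3ccsc3)C4=O)[O-])(<-[CH:2](=[CH2:5]2)C#N)<-[P:4](C)(CC[P:6]1(C)C)C>>[Pd+:1]<-1<-23(<-[P:6](CC[P:4]1(C)C)(C)C)<-[c:3]1([CH2:5][C@H:2]3C#N)[cH]2cc2c([N+]([O-])=C(c3cscc3)C2=O)c1`. We begin at the far end, at the thiophene ring, and walk toward the metal. The thiophene hangs on a carbon of a five-membered ring, and that carbon is doubly bonded to a nitrogen carrying an oxygen on one side and joined to a ketone on the other. This five-membered ring is fused to a benzene ring, and on that benzene ring we reach C3, the carbon bonded to Pd1. What happens here is the shift of an aryl carbon from cationic palladium to a bound alkene. Our next stop on Pd1 is the alkene C2-C5, with a nitrile on C2. Both energies and geometries come from a neural network potential, OrbMol v2. The ligands on Pd1 at the start include bis(dimethylphosphino)ethane. This is a single step of the cycle, from a complex treated as already formed. The system holds a single positive charge in all, with no counterion. In the drawing C3-C5 forms while Pd1-C5 breaks, Pd1-C3 loosens, C2-C5 drops to a single bond and Pd1-C2 becomes a σ bond.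

Now we put up what the drawing leaves open. How are the ligands arranged around Pd1 at each end? At the start C3 stands across Pd1 from P4, at the end C2 from P6, and no rearranged form was examined. Does the alkene need to turn before the aryl carbon can move? The alkene starts near the plane of the other ligands, so no turn from an upright form is in the barrier.

Next we walk through the shape at the three points. How far does C3 travel to reach C5? C3-C5 moves from 2.71 Å through 2.05 Å at the saddle to 1.52 Å. Does the Pd1-C3 link give way along the climb? In the first minimum Pd1-C3 is 2.06 Å, at the transition state 2.14 Å. And what does Pd1 do with C5? In the first minimum Pd1-C5 is 2.36 Å, at the saddle point 2.31 Å, in the second minimum 2.73 Å. Which atoms hold the metal once the carbon has moved? The ring that moved stays on Pd1 at the end, side-on through C3 and its neighbour. Pd1-C2 is 2.13 Å at the transition state and 2.08 Å in the second minimum. What becomes of the alkene itself? C2-C5 is 1.36 Å in the first minimum, 1.43 Å at the saddle and 1.54 Å in the second minimum. Do the phosphorus atoms feel the change? Pd1-P4 runs from 2.37 Å through 2.30 Å at the saddle to 2.23 Å. Pd1-P6 is 2.30 Å in the transition structure, against 2.26 Å in the first minimum and 2.36 Å in the second minimum. OrbMol v2 aims to copy ωB97M-V/def2-TZVPD; a small network taught at this level on similar steps corrected its electronic energies.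

What does the climb cost, and what does the whole step release? Energies are gas-phase electronic energy, counted from the starting form, save where noted. On the board we write a 7.9 kcal/mol barrier in electronic energy. The path started from one initial conformer. Beside it we add a free energy barrier of 8.8 kcal/mol at 298 K and one atmosphere (Grimme's treatment of low modes). The thermal terms were taken from the uncorrected potential. The second minimum sits 23.8 kcal/mol below the first in electronic energy. In free energy at 298 K, the end minus the start is -22.0 kcal/mol. We finish by noting a return barrier of 31.7 kcal/mol in electronic energy.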